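What do the two calculated barriers of this step tell me, and what do I allow for on a next step of its class?

Let us read the groups off the drawing, `Clc1cccc([C:3]([CH:10]=[C:6]=[O:4])=[O:8])c1.FC(F)(F)[CH:7]=[O:9]>>FC(F)(F)[C@H:7]1[O:8][C:3](c2cccc(Cl)c2)=[CH:10][C:6](=[O:4])[O:9]1`.

As drawn, from left to right, this step is a [4+2] cycloaddition of an alpha-oxoketene with a carbonyl compound to a 1,3-dioxin-4-one.

The molecule on the left is `[O:4]=[C:6]=[CH:10][C:3](=[O:8])c1cccc(Cl)c1`. Its C3 carries a phenyl ring with chlorine at the meta position and has a double bond to O8. Beside it stands C10, which bears one hydrogen and links C3 to the ketene carbon C6, and C6 has a double bond to O4. The partner is `[O:9]=[CH:7]C(F)(F)F`, trifluoroacetaldehyde. Its C7 bears one hydrogen and the trifluoromethyl group and has a double bond to O9. From the ketene the reacting atoms are the four of the chain O8, C3, C10 and C6, and from the aldehyde they are C7 and O9.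

Two bonds form. O8-C7 joins the ketone oxygen to the aldehyde carbon, and C6-O9 joins the ketene carbon to the aldehyde oxygen. Within the old frameworks, O8-C3 drops to a single bond, C3-C10 rises to a double bond, C10-C6 drops to a single bond, and C7-O9 drops to a single bond. The new ring in the product has six members and holds O8 and O9, both attached to C7. That carbon now bears two ring oxygens, its hydrogen and the trifluoromethyl group, and it is drawn as a stereocentre. O4 stays on C6 as a carbonyl oxygen, and the chlorinated phenyl ring stays on C3.

Geometries from B3LYP-D3(BJ)/def2-SVP; on them electronic energies in the gas phase, barriers from the complex of the two partners. The two molecules first bind to a complex that lies 4.3 kcal/mol below them at B3LYP/def2-SVP; from the separated molecules the saddle point stands at 1.1 kcal/mol: the barriers here count from the complex, where the climb starts. The depth of the complex is no sharp number here: in a double-zeta basis close partners borrow each other's basis functions, and that lowers both the complex and the transition state by a few kcal/mol against the separated molecules.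

This step's barrier reads 5.4 kcal/mol at B3LYP/def2-SVP and 4.0 kcal/mol at B3LYP-D3(BJ)/def2-SVP, a move by -1.4 kcal/mol. The 248 steps of its class computed alike show -0.7 kcal/mol in the median for that change, eight of ten between -1.7 kcal/mol and +1.4 kcal/mol: this step lies inside that span. A next step of this class computed alike: its barrier at B3LYP/def2-SVP plus the class's median, give or take 2.1 kcal/mol, is what to expect at B3LYP-D3(BJ)/def2-SVP: it held in eight of ten or more of these steps. This step's own sum, 4.7 kcal/mol, misses its barrier at B3LYP-D3(BJ)/def2-SVP by 0.7 kcal/mol: within the allowance; taken as it is, the barrier at B3LYP/def2-SVP misses that at B3LYP-D3(BJ)/def2-SVP by 1.4 kcal/mol; this step is one of the 248 steps counted.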